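The reaction is `CC(=O)[N-:1]/[N+:9](C)=[N:6]/C.C/[CH:4]=[CH:7]/OC(F)(F)F>>CC(=O)[N:1]1[N:9](C)[N:6](C)[C@@H:7](OC(F)(F)F)[C@@H:4]1C`. The first reactant offers a chain of three nitrogens, N1, N9 and N6. N1 carries an acetyl group and a formal negative charge, N9 carries a methyl group and a formal positive charge, and N6 carries a methyl group and is joined to N9 by a double bond. The second reactant is an alkene with a double bond between C4 and C7. C4 bears a methyl group, C7 bears the oxygen of a trifluoromethoxy group, and each of the two carbons also bears one hydrogen. Each end of the nitrogen chain thus carries its own group, and so does each end of the alkene. Which end meets which can be read from the product as drawn. N6 is bonded to C7 and N1 to C4, so the oxygen-bearing carbon is attached to the methylated end of the chain and the methyl-bearing carbon to the acetylated end. Two bonds form in this step, N6-C7 and N1-C4. No bond is lost: N6-N9 drops to a single bond, and C7-C4 drops to a single bond. The product holds a five-membered ring of three nitrogens and two carbons. In that product N1, N9 and N6 each have three single bonds, and neither formal charge of the first reactant remains. C4 and C7 are stereocentres as drawn, each with one hydrogen. The transition state of this step has the exo shape. Endo and exo go by the alkene's methyl group here, and not by its ether group. How high is the barrier to reach it?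

Energies are electronic, at B3LYP-D3(BJ)/def2-SVP; the barrier is counted from the complex of the two partners; each number in a solvent rests on single points at the gas-phase geometries and is set against the gas phase; 0.5 kcal/mol or less counts as about the same. The saddle point in question joins N6 to C7 and N1 to C4 in the same step. For this step the calculation finds a barrier of 14.8 kcal/mol in the gas phase. In acetonitrile the conductor-like model raises the barrier by 1.7 kcal/mol and SMD raises it by 1.4 kcal/mol. In toluene the conductor-like model raises the barrier by 1.0 kcal/mol and SMD raises it by 0.4 kcal/mol: the second counts as about the same as in the gas phase. In the conductor-like model the barrier comes out 0.7 kcal/mol higher in acetonitrile than in toluene. By charge is meant the IAO charge. The labelled atoms are N1, N9 and N6 of the nitrogen chain and C4 and C7 of the alkene: at them N6-C7 and N1-C4 form, and N6-N9 and C7-C4 each drop to a single bond. Signs aside, the labelled atoms bear 0.26 e less charge at the transition state than at the reactant end of the path. In every 100 steps computed alike whose labelled atoms bear over 0.10 e less charge, signs aside, at the transition state, acetonitrile in the conductor-like model lowers the barrier in 31, raises it in 34 and leaves it about the same in 35: this step belongs to the 34 with the higher barrier; in SMD acetonitrile raises this step's barrier.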